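`c1c[c:2]([N:9]=[N+:3]=[N-:4])[n:1]cc1C1CCCC1`

In the reactant, a six-membered ring holds one nitrogen, N1. C2, the ring carbon beside N1, carries the azide chain through N9, and the chain runs on to N3, with a formal positive charge, and the terminal N4, with a formal negative charge. A cyclopentyl group stands on another ring carbon, with one ring carbon between it and N1. The reaction as drawn is `c1c[c:2]([N:9]=[N+:3]=[N-:4])[n:1]cc1C1CCCC1>>c1c[c:2]2[n:9][n:3][n:4][n:1]2cc1C1CCCC1`. The step drawn here, read from left to right, is an azide-tetrazole ring closure.

Setting the two sides against each other, N1 has no substituent in the reactant and is bonded to N4 in the product: N1-N4 forms, and the chain closes on the ring nitrogen. A five-membered ring results, made of C2, N9, N3, N4 and N1, four nitrogens and one carbon, and it shares the bond between C2 and N1 with the six-membered ring. In the reactant C2-N9 is drawn single and N3-N4 double; in the product both bonds belong to the new ring. The cyclopentyl group is carried through unchanged.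

The saddle point between these two structures and the minima on both sides were optimised at B3LYP-D3(BJ)/def2-SVP, and each further level in this discussion is a single point on those geometries. How high does the saddle point lie above the reactant? How far does that number depend on the level? And where does the product lie relative to the reactant?

For the energies that come next, barriers are counted from the reactant at its lowest located minimum; unless something else is named they are given in electronic energy, in the gas phase, at B3LYP-D3(BJ)/def2-SVP.

Exchanging the basis set alone is the opening case, and here, set against B3LYP-D3(BJ)/def2-SVP, B3LYP-D3(BJ)/def2-TZVP//B3LYP-D3(BJ)/def2-SVP moves the barrier, counted from the reactant at its lowest located minimum, by 0.1 kcal/mol, which counts as about the same, both in electronic energy in the gas phase. The next level in the series carries a new functional and a new basis set, and set against B3LYP-D3(BJ)/def2-SVP, M06-2X/6-31G(d)//B3LYP-D3(BJ)/def2-SVP moves the barrier, counted from the reactant at its lowest located minimum, by 0.6 kcal/mol, which counts as about the same, both in electronic energy in the gas phase. That functional then appears with a second basis set: set against B3LYP-D3(BJ)/def2-SVP, M06-2X/def2-TZVP//B3LYP-D3(BJ)/def2-SVP raises the barrier, counted from the reactant at its lowest located minimum, by 3.0 kcal/mol, both in electronic energy in the gas phase. A further functional closes the series, and set against B3LYP-D3(BJ)/def2-SVP, ωB97M-V/def2-TZVP//B3LYP-D3(BJ)/def2-SVP moves the barrier, counted from the reactant at its lowest located minimum, by 0.5 kcal/mol, which counts as about the same, both in electronic energy in the gas phase.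

Now the barriers themselves, level by level, in that order. Keeping the structures of the saddle point and of the minima on both sides as B3LYP-D3(BJ)/def2-SVP gave them, the barrier in electronic energy above the reactant at its lowest located minimum in the gas phase is 20.3 kcal/mol at B3LYP-D3(BJ)/def2-SVP, 20.2 kcal/mol at B3LYP-D3(BJ)/def2-TZVP, 20.9 kcal/mol at M06-2X/6-31G(d), 23.3 kcal/mol at M06-2X/def2-TZVP and 19.8 kcal/mol at ωB97M-V/def2-TZVP.

The remaining question concerns the two sides of the step, taken in the same sequence of levels. At the level of the geometry, the calculation has a reaction energy in electronic energy between the separate, relaxed molecules of the two sides at B3LYP-D3(BJ)/def2-SVP in the gas phase that comes to 0.6 kcal/mol. With the basis set exchanged there stands a reaction energy in electronic energy between the separate, relaxed molecules of the two sides at B3LYP-D3(BJ)/def2-TZVP//B3LYP-D3(BJ)/def2-SVP in the gas phase that comes to 0.5 kcal/mol. The next two levels give a reaction energy in electronic energy between the separate, relaxed molecules of the two sides at M06-2X/6-31G(d)//B3LYP-D3(BJ)/def2-SVP in the gas phase that comes to -5.7 kcal/mol and a reaction energy in electronic energy between the separate, relaxed molecules of the two sides at M06-2X/def2-TZVP//B3LYP-D3(BJ)/def2-SVP in the gas phase that comes to -2.9 kcal/mol. The series ends with a reaction energy in electronic energy between the separate, relaxed molecules of the two sides at ωB97M-V/def2-TZVP//B3LYP-D3(BJ)/def2-SVP in the gas phase that comes to -5.3 kcal/mol.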